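`CCOC(=O)C(C)(C)[C:6]1([Cl:3])[N:4]=[N:2]1`

Ring carbon C6 carries a chlorine, Cl3, and next to it a quaternary carbon with two methyl groups and the ethyl ester group. The ester's carbonyl carbon is two bonds away from C6. The other two bonds of C6 go to N2 and N4, which are doubly bonded to each other, carry no substituents and close a three-membered ring. The step as drawn: `CCOC(=O)C(C)(C)[C:6]1([Cl:3])[N:4]=[N:2]1>>CCOC(=O)C(C)(C)[C:6][Cl:3].[N:4]#[N:2]`. Two bonds break, C6-N2 and C6-N4. N2 and N4 leave as dinitrogen, still bonded to each other. C6 stays attached to Cl3 and the quaternary carbon, and those two are its only neighbours on the right-hand side. The step drawn here, read from left to right, is a loss of dinitrogen from a diazirine to a carbene.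

The saddle point and the minima on both sides were optimised at B3LYP-D3(BJ)/def2-SVP in gas phase, and every other level in these notes is a single point on those geometries. Open questions for myself: how high is the saddle point above the diazirine, how far does that number differ from level to level, and what do the same levels give for the two ends of the step?

Unless the sentence names something else, read every energy as electronic energy at B3LYP-D3(BJ)/def2-SVP in the gas phase and every barrier as measured from the reactant at its lowest located minimum. My starting number is a barrier that comes to 37.5 kcal/mol above the reactant at its lowest located minimum, in electronic energy at B3LYP-D3(BJ)/def2-SVP in the gas phase. The first single point yields a barrier that comes to 40.9 kcal/mol above the reactant at its lowest located minimum, in electronic energy at ωB97X-D/6-311+G(d,p)//B3LYP-D3(BJ)/def2-SVP in the gas phase. The second single point, with the same functional name and another basis set, yields a barrier that comes to 39.4 kcal/mol above the reactant at its lowest located minimum, in electronic energy at ωB97X-D/def2-TZVP//B3LYP-D3(BJ)/def2-SVP in the gas phase.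

Now the ends of the step, the carbene and dinitrogen against the diazirine. I start the list with a reaction energy that comes to 16.5 kcal/mol between the separate, relaxed molecules of the two sides, in electronic energy at B3LYP-D3(BJ)/def2-SVP in the gas phase. Beneath it I write a reaction energy that comes to 13.5 kcal/mol between the separate, relaxed molecules of the two sides, in electronic energy at ωB97X-D/6-311+G(d,p)//B3LYP-D3(BJ)/def2-SVP in the gas phase. The list closes with a reaction energy that comes to 11.4 kcal/mol between the separate, relaxed molecules of the two sides, in electronic energy at ωB97X-D/def2-TZVP//B3LYP-D3(BJ)/def2-SVP in the gas phase.

Back to the saddle point, for the differences between barriers, taking the single points in the same order as before. For the first one, with B3LYP-D3(BJ)/def2-SVP as the reference, ωB97X-D/6-311+G(d,p)//B3LYP-D3(BJ)/def2-SVP gives a barrier, counted from the reactant at its lowest located minimum, that is 3.4 kcal/mol higher, in electronic energy in the gas phase. For the second one, with B3LYP-D3(BJ)/def2-SVP as the reference, ωB97X-D/def2-TZVP//B3LYP-D3(BJ)/def2-SVP gives a barrier, counted from the reactant at its lowest located minimum, that is 1.9 kcal/mol higher, in electronic energy in the gas phase.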